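In `NC(=O)[CH2:5]/[CH:9]=[CH:6]\[CH:1]=[CH2:8]>>NC(=O)/[CH:5]=[CH:9]/[CH:6]=[CH:1]\[CH3:8]`, the carbon of an amide group sits directly on C5, the one saturated carbon of the reactant's chain, and H5 sits on C5 beside another hydrogen. The step drawn here, read from left to right, is a [1,5]-sigmatropic hydrogen shift. The reactant, `[CH2:8]=[CH:1]/[CH:6]=[CH:9]\[CH2:5]C(N)=O`, is an open chain of six carbons: the amide carbon, then C5, C9, C6, C1 and C8. Its two carbon-carbon double bonds are C9-C6 and C1-C8, joined by the single bond C6-C1, so the four carbons C9, C6, C1 and C8 form a conjugated diene. C9 bears one hydrogen and the link to C5; C6 and C1 each bear one hydrogen; C8 is a terminal methylene carbon with two hydrogens. Across C9-C6, the atoms C5 and C1 stand cis. The amide nitrogen bears two hydrogens, and neither it nor the carbonyl oxygen has a bond that changes. In the step, the H5-C5 bond breaks and a new H5-C8 bond forms. Along the chain between these two carbons, C5-C9 rises to a double bond, C9-C6 drops to a single bond, C6-C1 rises to a double bond, and C1-C8 drops to a single bond. The product, `[CH3:8]/[CH:1]=[CH:6]\[CH:9]=[CH:5]\C(N)=O`, has a new methyl group at C8, with the former H5 among its three hydrogens, and C5 now bears one hydrogen and the amide group on the new C5-C9 double bond, conjugated with the new C6-C1 double bond. Across C5-C9, the amide carbon and C6 stand trans; across C6-C1, the atoms C9 and C8 stand cis. On geometries from B3LYP-D3(BJ)/def2-SVP throughout: electronic energies in the gas phase, with barriers from the reactant at its lowest located minimum. The barrier of this step: 37.4 kcal/mol at M06-2X/def2-TZVP; 37.5 kcal/mol at ωB97M-V/def2-TZVP; the move, +0.1 kcal/mol. That move has a median of +0.2 kcal/mol in its class (502 steps computed alike) and runs from -0.4 kcal/mol to +1.0 kcal/mol in eight of ten: this step lies inside that span. Between M06-2X/def2-TZVP and ωB97M-V/def2-TZVP the class's median move is small, +0.2 kcal/mol: on a next step of this class computed alike it is the allowance that counts: 0.8 kcal/mol around the barrier at M06-2X/def2-TZVP with the median added, as in eight of ten or more of these steps. For this step too the sum came within the allowance: 37.6 kcal/mol, 0.1 kcal/mol from its barrier at ωB97M-V/def2-TZVP.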